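I start from the drawing: `C/[C:7](C1OCCO1)=[S+:1]\[O-:9].O=C[CH:3]=[CH2:8]>>C[C@@:7]1(C2OCCO2)[S:1][O:9][CH2:8][C@H:3]1C=O`. C7 carries a methyl group and a dioxolane ring, and it is double-bonded to S1. S1 carries O9. S1 has the formal positive charge and O9 the formal negative one. In the other partner, C3 carries the formyl group and C8 is a bare methylene end.

The step drawn here, read from left to right, is a 1,3-dipolar cycloaddition of a sulfine (a thiocarbonyl oxide) to an alkene.

I commit to the bookkeeping. Two bonds must form: C7-C3 and O9-C8. C7-S1 drops to a single bond. C3-C8 drops to a single bond. The product ring has five atoms.

How hard should that be? The forecaster reasoned that joining C7 to C3 would be the demanding regiochemistry. It reasoned that two neighbouring stereocentres would arise there, one of them fully substituted. It thought C7 would be the nucleophilic end, probably mistakenly, since in a sulfine that end is normally the oxygen, and on that premise it thought that the carbon's attack on C3 would be a poor electronic match. It expected a barrier above that of a simple pair of partners.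

And the energy of the whole step? The forecaster expected the two new sigma bonds to make the reaction run downhill. It reasoned that the sulfur-oxygen bond left in the ring would be weak. It thought the loss of the charge-separated stabilisation would be only partly repaid. It expected a further cost from a quaternary centre next to a tertiary one in a small ring.

Now I need real energies. Energies are given in electronic energy at ωB97M-V/def2-TZVP//B3LYP-D3(BJ)/def2-SVP in the gas phase, unless something else is named, and a barrier is counted from the separated molecules. The saddle point sits at a 20.6 kcal/mol barrier in electronic energy above the separated molecules at ωB97M-V/def2-TZVP//B3LYP-D3(BJ)/def2-SVP in the gas phase. The blind forecast of 27.0 kcal/mol for the barrier in electronic energy above the separated molecules at ωB97M-V/def2-TZVP//B3LYP-D3(BJ)/def2-SVP in the gas phase came out 6.4 kcal/mol too high.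

That is one number for one saddle point. I keep the geometries and vary the method. With the saddle point and the minima on both sides kept as optimised at B3LYP-D3(BJ)/def2-SVP, the barrier in electronic energy above the separated molecules in the gas phase comes to 8.8 kcal/mol at B3LYP-D3(BJ)/def2-SVP, 19.0 kcal/mol at B3LYP/6-31G(d), 8.5 kcal/mol at PBE0-D3(BJ)/def2-SVP, 23.4 kcal/mol at ωB97X-D/def2-TZVP and 20.6 kcal/mol at ωB97M-V/def2-TZVP.

I take the shifts one at a time.

In electronic energy in the gas phase, the change from B3LYP-D3(BJ)/def2-SVP to B3LYP/6-31G(d)//B3LYP-D3(BJ)/def2-SVP raises the barrier, counted from the separated molecules, by 10.1 kcal/mol.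

Next one. In electronic energy in the gas phase, the change from B3LYP-D3(BJ)/def2-SVP to PBE0-D3(BJ)/def2-SVP//B3LYP-D3(BJ)/def2-SVP moves the barrier, counted from the separated molecules, by 0.3 kcal/mol, which counts as about the same.

And the last. In electronic energy in the gas phase, the change from B3LYP-D3(BJ)/def2-SVP to ωB97X-D/def2-TZVP//B3LYP-D3(BJ)/def2-SVP raises the barrier, counted from the separated molecules, by 14.6 kcal/mol.

Where does the step lead? The path closes with a reaction energy in electronic energy between the minima at the two ends of the path at B3LYP-D3(BJ)/def2-SVP in the gas phase that comes to -25.0 kcal/mol. The calculation reaches a reaction energy in electronic energy between the minima at the two ends of the path at ωB97M-V/def2-TZVP//B3LYP-D3(BJ)/def2-SVP in the gas phase that comes to -21.7 kcal/mol. I also note a reaction energy in electronic energy between the separate, relaxed molecules of the two sides at ωB97M-V/def2-TZVP//B3LYP-D3(BJ)/def2-SVP in the gas phase that comes to -31.6 kcal/mol. The blind forecast of -14.0 kcal/mol for the reaction energy in electronic energy between the separate, relaxed molecules of the two sides at ωB97M-V/def2-TZVP//B3LYP-D3(BJ)/def2-SVP in the gas phase came out 17.6 kcal/mol too high.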